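What has to happen to the bonds in `C[N-:9][N+:8]#[C:1]C(F)(F)F.C[C:7]#[C:5]CO>>C[n:9]1[n:8][c:1](C(F)(F)F)[c:7](C)[c:5]1CO`, and what barrier does this step have? C1-C7 and N9-C5 have to be made, and these are the two new bonds of the step, while C1-N8 and C7-C5 each drop from a triple to a double bond. As drawn, from left to right, this step is a 1,3-dipolar cycloaddition of a nitrile imine to an alkyne.

The nitrile imine is `C[N-:9][N+:8]#[C:1]C(F)(F)F`, and its reacting atoms form the chain C1, N8, N9. N9 carries a methyl group and the formal negative charge. N8, in the middle, carries the formal positive charge and is bonded only to N9 and C1. C1 carries the trifluoromethyl group and stands at the other end of the chain. The alkyne is `C[C:7]#[C:5]CO`, with its triple bond between C7 and C5. C7 carries a methyl group and C5 a hydroxymethyl group, and neither alkyne carbon bears a hydrogen. The hydroxyl group stands one carbon away from C5 and takes no part in the bond changes. The two ends of the nitrile imine are C1 and N9, and the two ends of the alkyne are C7 and C5. As drawn, they pair C1 with C7 and N9 with C5. At the saddle point the reacting atoms form a ring of five atoms.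

The product `C[c:7]1[c:1](C(F)(F)F)[n:8][n:9](C)[c:5]1CO` has a new five-membered ring made of N9, N8, C1, C7 and C5. C1 now bears the trifluoromethyl group and is joined to C7, and C5 now bears the hydroxymethyl group and is joined to N9, and both formal charges are gone.

Electronic energies in the gas phase, barriers from the separated molecules; both levels on geometries from B3LYP-D3(BJ)/def2-SVP. At B3LYP/def2-SVP this step's barrier is 11.0 kcal/mol, at B3LYP-D3(BJ)/def2-SVP 3.8 kcal/mol: a move by -7.2 kcal/mol. In its class, 103 steps computed alike, the same change comes to -5.8 kcal/mol in the median and to between -7.5 kcal/mol and -4.8 kcal/mol in eight of ten: this step lies inside that span. A next step of this class computed alike: its barrier at B3LYP/def2-SVP plus the class's median, give or take 1.7 kcal/mol, is what to expect at B3LYP-D3(BJ)/def2-SVP: it held in eight of ten or more of these steps. On this step itself 11.0 kcal/mol with the median added gives 5.2 kcal/mol, 1.4 kcal/mol from the 3.8 kcal/mol at B3LYP-D3(BJ)/def2-SVP: within that allowance.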